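Which bonds change when this ring gives up dihydrogen, and what stands on each side of the step?

Start with the drawing: `CN1[CH2:3][C:1](c2ccccc2F)=[C:4](C)[CH2:7]1>>Cn1[cH:3][c:1](-c2ccccc2F)[c:4](C)[cH:7]1.[H][H]`.

The step drawn here, read from left to right, is a loss of dihydrogen from a five-membered ring (a 1,4-elimination across the ring).

Take the groups on and next to the reacting atoms. C3 and C7 are the two methylene carbons of the ring, and each carries one of the hydrogens that leave: H3 on C3, H7 on C7. Each of these carbons has the ring nitrogen beside it, and that nitrogen bears a methyl group. Next to C3 stands C1, which carries an ortho-fluorophenyl group. Next to C7 stands C4, which carries a methyl group.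

The left side holds one molecule, a dihydropyrrole, whose one ring double bond joins C1 and C4. The right side holds two molecules: a pyrrole and dihydrogen. Two bonds break, H3-C3 and C7-H7. One bond forms, H3-H7, and it joins the two leaving hydrogens into the dihydrogen molecule. Within the ring, C3-C1 and C4-C7 gain double-bond character, and C1-C4 drops to a single bond in the alternating drawing of the pyrrole. C3 and C7 each end with one hydrogen.

A reaction energy here is the product side's energy less the reactant side's, taken between the separate, relaxed molecules of the two sides; in this class one molecule becomes two; everything here is at B3LYP-D3(BJ)/def2-SVP in the gas phase, the geometries and harmonic frequencies too.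

In electronic energy the reaction energy is 5.9 kcal/mol, with zero-point energy -1.6 kcal/mol: this step's correction comes to -7.5 kcal/mol.

Every vibration keeps some energy even at absolute zero, its zero-point energy; one molecule ends as two, so some vibrations have turned into free motion, and the product side holds less zero-point energy.

Class aside, over 8,144 computed steps in which one molecule becomes two, none larger than 24 non-hydrogen atoms, around a median of -3.8 kcal/mol, four in five of the corrections lie from -5.0 kcal/mol to -2.4 kcal/mol; so a step of no known class is estimated by its electronic reaction energy less 3.8 kcal/mol, with 1.4 kcal/mol as the margin.

Counting this class alone, 210 steps give a median correction of -7.7 kcal/mol, four in five between -8.9 kcal/mol and -7.6 kcal/mol; this step's own correction lies over that range.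

The finer rule puts the reaction energy with zero-point energy of a further step of the class at its electronic reaction energy less 7.7 kcal/mol, margin 1.2 kcal/mol, as far as that range reaches from the median; what the margin covers is the correction's spread, not the error of a reaction energy.

The coarser rule, worked on this step, gives 2.1 kcal/mol where the calculation has -1.6 kcal/mol: 3.7 kcal/mol apart, outside the coarser rule's margin of 1.4 kcal/mol.

The class's rule on this step: 5.9 kcal/mol less 7.7 kcal/mol gives -1.8 kcal/mol, 0.2 kcal/mol from the computed -1.6 kcal/mol, inside the class's margin of 1.2 kcal/mol; here the class's rule comes nearer; a step beyond the end of the class's range that lies nearer the median can still lie inside the class's margin, which is that range's longer side.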